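Take the diene `[CH2:5]=[CH:4][C:6](=[CH2:3])S(C)(=O)=O` and put a fluoro group where its methylsulfonyl group stands: you get `[CH2:5]=[CH:4][C:6](=[CH2:3])F`, and that one swap on C6 is the whole difference between the two reactions. Both dienes meet the same partner, `C=CC=O`. Where does the varied group sit relative to the reacting atoms? Write out the methylsulfonyl member's reaction, labels and all: `CS(=O)(=O)[C:6]([CH:4]=[CH2:5])=[CH2:3].O=C[CH:7]=[CH2:1]>>CS(=O)(=O)[C:6]1=[CH:4][CH2:5][C@@H:7](C=O)[CH2:1][CH2:3]1`. The two new bonds are C5-C7 and C3-C1, and C6 is in neither of them. C6 is bonded directly to C3, though, so the group stands next to an atom that gains a new bond. C6 also has a part in the bonds that change order: C4-C6 rises to a double bond and C6-C3 drops to a single bond, while elsewhere C4-C5 and C1-C7 drop to single bonds too.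

Three questions are open. How high is the barrier in each member? Which new bond has come further at each transition state? What charge sits on the reacting atoms?

Start with the barrier. The level is ωB97M-V/def2-TZVP//B3LYP-D3(BJ)/def2-SVP in the gas phase and the energies are given in electronic energy, unless something else is named; a barrier is counted from the separated molecules. In the calculation, going from the methylsulfonyl member to the fluoro member raises the barrier in electronic energy above the separated molecules at ωB97M-V/def2-TZVP//B3LYP-D3(BJ)/def2-SVP in the gas phase by 4.6 kcal/mol, from 13.2 kcal/mol to 17.8 kcal/mol.

Now look at each transition state. The bond orders are of Wiberg's kind, in the IAO basis and the charges are IAO charges, at B3LYP-D3(BJ)/def2-SVP. The transition state is early in both members. The group stands on C6, and C6 is bonded to C3. The bond to ask about is C3-C1, and then C5-C7. Which of the two has come further in each member? C3-C1 is further along than C5-C7 at the transition state of the methylsulfonyl member, and at the transition state of the fluoro member, C3-C1 is further along than C5-C7. What about the progress of each bond, and the charges on C5 and C1? The two members are about the same in the share of its change in bond order that C5-C7 has made, the share of its change in bond order that C3-C1 has made, the charge on C5 and the charge on C1, all at the transition state.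

Where does the step end? The products are `CS(=O)(=O)C1=CC[C@@H](C=O)CC1` and `O=C[C@H]1CC=C(F)CC1`, each with a ring of six carbons. The reaction energy in electronic energy between the separate, relaxed molecules of the two sides at ωB97M-V/def2-TZVP//B3LYP-D3(BJ)/def2-SVP in the gas phase for the fluoro member, -46.0 kcal/mol, is higher than that for the methylsulfonyl member, -49.6 kcal/mol.

That leaves two reacting atoms. C7 bears the aldehyde group, and C3 is the neighbour of the varied group. On the first of these, the charge on C7 at the transition state of the fluoro member, -0.21 e, is more negative than that at the transition state of the methylsulfonyl member, -0.18 e. On the second, the charge on C3 at the transition state of the methylsulfonyl member, -0.24 e, is more positive than that at the transition state of the fluoro member, -0.29 e.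

Does the charge on C3 at the transition state go along with the barrier here?

In this pair the lower barrier in electronic energy above the separated molecules at ωB97M-V/def2-TZVP//B3LYP-D3(BJ)/def2-SVP in the gas phase goes with the less negative charge on C3 at the transition state.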